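One group separates the two structures: a 4-(trifluoromethyl)phenyl group in one, a tert-butyl group in the other. Everything else is identical. The two steps as drawn are `FC(F)(F)c1ccc(C2([S@@H+:7][SiH2-:8])CC2)cc1>>FC(F)(F)c1ccc(C2([S:7][SiH3:8])CC2)cc1` and `CC(C)(C)C1([S@@H+:7][SiH2-:8])CC1>>CC(C)(C)C1([S:7][SiH3:8])CC1`.

Each molecule holds a three-membered carbon ring. One ring carbon carries the varied group and also the sulfur atom S7, which bears H7 and a positive formal charge. S7 is bonded to the silicon atom Si8, which bears a negative formal charge. H7 moves from S7 to Si8: Si8-H7 forms, S7-H7 breaks, and both formal charges are gone in the product. The varied group sits on neither reacting atom, with the ring carbon standing between it and S7.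

What has to be known before anything can be said about that group? Does it touch the barrier at all, and by how much? What does each transition state look like? And where does each step end?

Barrier first, and the terms of the count come ahead of any number: here the level is ωB97M-V/def2-TZVP//B3LYP-D3(BJ)/def2-SVP in the gas phase, energies are told in electronic energy and a barrier is measured from the reactant at its lowest located minimum, save where something else is named. In the calculation, going from the tert-butyl member to the 4-(trifluoromethyl)phenyl member lowers the barrier in electronic energy above the reactant at its lowest located minimum at ωB97M-V/def2-TZVP//B3LYP-D3(BJ)/def2-SVP in the gas phase by 2.5 kcal/mol, from 21.8 kcal/mol to 19.3 kcal/mol.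

A barrier is one number per member, and it says nothing yet about the atoms. The structures at the saddle point have to be examined bond by bond. S7 is the reacting atom bonded to the ring carbon that carries the group. The bond to ask about is S7-H7: how far has it broken in each member, and how long is it? Then Si8-H7, at the other end of the moving hydrogen: how far has it formed, and how long is it? And how evenly do the two change?

A yardstick is needed for such questions: by bond order is meant the Wiberg bond order in the IAO basis, at B3LYP-D3(BJ)/def2-SVP. Side by side, the two members are about the same in the Si8-H7 distance, the S7-H7 distance, the mean share of their change in bond order that the two forming and breaking bonds have made and the synchronicity, all at the transition state.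

Each member still has to be checked on its own: which of its two bonds has come further? At the transition state of the 4-(trifluoromethyl)phenyl member, Si8-H7 and S7-H7 are about equally far along. Likewise, Si8-H7 and S7-H7 are about equally far along at the transition state of the tert-butyl member. And where on the path does each saddle point stand? The transition state is central in both members.

Then the end of the step, with the uncharged product in each case. Here, the reaction energy in electronic energy between the reactant and the product, each at its lowest located minimum at ωB97M-V/def2-TZVP//B3LYP-D3(BJ)/def2-SVP in the gas phase for the 4-(trifluoromethyl)phenyl member, -45.9 kcal/mol, is lower than that for the tert-butyl member, -43.4 kcal/mol.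

One check remains: does the barrier comparison change with the method? For the geometry calculation itself, the barrier in electronic energy above the reactant at its lowest located minimum at B3LYP-D3(BJ)/def2-SVP in the gas phase for the 4-(trifluoromethyl)phenyl member, 15.3 kcal/mol, is lower than that for the tert-butyl member, 17.5 kcal/mol.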